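`C[Si](C)(C)CCC[S@H+:9][SiH2-:2]>>C[Si](C)(C)CCC[S:9][SiH3:2]`

`Fc1cccc(CC[S@@H+:9][SiH2-:2])c1>>Fc1cccc(CC[S:9][SiH3:2])c1`

The pair shown is made of two reactions of a single class: each time, from left to right as drawn, a shift of a hydrogen from sulfur to silicon in the Lewis adduct of a silylene with a single thiol molecule, the second half of the insertion into the S-H bond, computed in the gas phase.

Both reactions are built around the same three atoms, sulfur S9, silicon Si2 and hydrogen H9, and in both S9 carries a chain of two methylene carbons. The left-hand side of each reaction is a single molecule with two formal charges: S9 is positive and bears H9, the chain and Si2, while Si2 is negative and bears two further hydrogens. The right-hand side is again a single molecule, now without formal charges: S9 has two bonds, one to the chain and one to Si2, and Si2 has four, three of them to hydrogen. The right-hand side has the new Si2-H9 bond; the S9-H9 bond is gone. The one changed group stands at the far end of the chain. In the (trimethylsilyl)methyl member it is a third methylene carbon bearing a silicon with three methyl groups. In the 3-fluorophenyl member it is a benzene ring with fluorine meta to the chain. On both sides of each reaction, the group is attached two carbons away from S9, so it stands on no atom whose bonds change and next to none.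

Two reaction energies within 1.0 kcal/mol of each other are too close to call; otherwise the more negative one is named as the lower; the structures of reactants and products were optimised once, in the gas phase, and both media use them; the level B3LYP-D3(BJ)/def2-SVP and electronic energy are common to the four reaction energies; one definition serves both members: right-hand side less left-hand side, taken between the reactant and the product, each at its lowest located minimum. For the reaction energy in the gas phase the calculation returns -43.3 kcal/mol for the (trimethylsilyl)methyl member and -44.2 kcal/mol for the 3-fluorophenyl member: a difference of 0.9 kcal/mol, too close to call. In a conductor-like polarizable continuum model of acetonitrile the reaction energy of the (trimethylsilyl)methyl member is -38.5 kcal/mol and that of the 3-fluorophenyl member -39.6 kcal/mol, so that the 3-fluorophenyl member lies 1.1 kcal/mol lower. Run the 3-fluorophenyl member's reaction forwards and the (trimethylsilyl)methyl member's backwards, on paper: the energy of that exchange is the 3-fluorophenyl member's reaction energy less the (trimethylsilyl)methyl member's. The (trimethylsilyl)methyl member's reaction energy shifts by +4.8 kcal/mol between the gas phase and the conductor-like model of acetonitrile; the 3-fluorophenyl member's shifts by +4.6 kcal/mol; that takes the difference from -0.9 kcal/mol to -1.1 kcal/mol: a change of 0.2 kcal/mol. For 123 counted pairs from 117 reactions of the class, signs aside, the median is 4.3 kcal/mol for a reaction energy's shift and 0.5 kcal/mol for a difference's change, and 0.9 kcal/mol bounds the change in eight pairs out of ten; a lower member can be named in the gas phase in 60 pairs: in the conductor-like model of acetonitrile the same member is lower in 38, the other in none, and the call is too close in 22; the pairs counted for the class include this pair. If a pair is a new one of this class, the difference in the conductor-like model of acetonitrile can be put equal to the one in the gas phase, a rule that is off by 0.9 kcal/mol or less eight times out of ten; of the 60 ranked pairs the ranking survives in 38; a difference changes by 0.5 kcal/mol in the median, a reaction energy on its own shifts by 4.3 kcal/mol: at least twice as much; the accuracy of the continuum model is not what these counts test. Carried over unchanged, this pair's difference would be off by 0.2 kcal/mol, within the 0.9 kcal/mol allowed; and a ranking is possible in the conductor-like model of acetonitrile (the 3-fluorophenyl member lower) but not in the gas phase.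

How often such an estimate holds was counted on some computed cases of the class; for further cases it may hold less often.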